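`C/[CH:8]=[CH:4]\[CH2:9][O:1][CH:5]=[CH2:3]`

Notes to self, one step. The ring in which everything happens runs O1, C5, C3, C8, C4, C9 and back to O1: six atoms, and at the saddle point these reacting atoms form a ring of six in a chair shape. The starting molecule is `C/[CH:8]=[CH:4]\[CH2:9][O:1][CH:5]=[CH2:3]`, and it ends as `C[C@@H:8]([CH2:3][CH:5]=[O:1])[CH:4]=[CH2:9]`.

Reading the changes off the drawings. C3-C8 forms, joining the methylene end of the vinyl ether to the carbon that carries the methyl group. O1-C9 breaks, so the oxygen lets go of its allyl carbon. C5-O1 rises to a double bond, which gives the aldehyde. C9-C4 rises to a double bond, which gives the new vinyl group. C3-C5 drops to a single bond, and C4-C8 drops to a single bond. That makes six bonds changing, one for each edge of the ring. C8 ends up with four different neighbours, so it is a stereocentre in the product.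

The saddle point and the minima on both sides were optimised at one level only, and every other level is a single point on those geometries. Before any energy, the convention: the level is B3LYP-D3(BJ)/def2-SVP in the gas phase and the energies are given in electronic energy, unless something else is named; a barrier is counted from the reactant at its lowest located minimum.

Questions to keep open while reading on. How high is the barrier at the geometry's own level? What does each other functional give for it? What happens to the number when the basis set changes within one functional? How does the reaction energy come out at each level?

Barriers. At the geometry's own level the calculation gives a barrier of 28.5 kcal/mol in electronic energy above the reactant at its lowest located minimum at B3LYP-D3(BJ)/def2-SVP in the gas phase. With the plain functional the calculation gives a barrier of 32.4 kcal/mol in electronic energy above the reactant at its lowest located minimum at B3LYP/def2-SVP//B3LYP-D3(BJ)/def2-SVP in the gas phase. The next functional comes in two basis sets. With the one the calculation gives a barrier of 36.0 kcal/mol in electronic energy above the reactant at its lowest located minimum at M06-2X/def2-SVP//B3LYP-D3(BJ)/def2-SVP in the gas phase. With the other it gives a barrier of 34.6 kcal/mol in electronic energy above the reactant at its lowest located minimum at M06-2X/def2-TZVP//B3LYP-D3(BJ)/def2-SVP in the gas phase. The remaining functional also comes in two basis sets. The calculation gives a barrier of 35.3 kcal/mol in electronic energy above the reactant at its lowest located minimum at ωB97X-D/def2-SVP//B3LYP-D3(BJ)/def2-SVP in the gas phase. Its partner is a barrier of 34.2 kcal/mol in electronic energy above the reactant at its lowest located minimum at ωB97X-D/def2-TZVP//B3LYP-D3(BJ)/def2-SVP in the gas phase.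

Reaction energies, same order. The calculation gives a reaction energy of -15.9 kcal/mol in electronic energy between the separate, relaxed molecules of the two sides at B3LYP-D3(BJ)/def2-SVP in the gas phase. Next comes a reaction energy of -14.1 kcal/mol in electronic energy between the separate, relaxed molecules of the two sides at B3LYP/def2-SVP//B3LYP-D3(BJ)/def2-SVP in the gas phase. Then the calculation gives a reaction energy of -15.0 kcal/mol in electronic energy between the separate, relaxed molecules of the two sides at M06-2X/def2-SVP//B3LYP-D3(BJ)/def2-SVP in the gas phase. Beside it stands a reaction energy of -14.3 kcal/mol in electronic energy between the separate, relaxed molecules of the two sides at M06-2X/def2-TZVP//B3LYP-D3(BJ)/def2-SVP in the gas phase. For the remaining functional the calculation gives a reaction energy of -17.6 kcal/mol in electronic energy between the separate, relaxed molecules of the two sides at ωB97X-D/def2-SVP//B3LYP-D3(BJ)/def2-SVP in the gas phase. Its partner is a reaction energy of -16.8 kcal/mol in electronic energy between the separate, relaxed molecules of the two sides at ωB97X-D/def2-TZVP//B3LYP-D3(BJ)/def2-SVP in the gas phase.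

Now the shifts of the barrier against the geometry's own level, again in the same order. Going from B3LYP-D3(BJ)/def2-SVP to B3LYP/def2-SVP//B3LYP-D3(BJ)/def2-SVP, in electronic energy in the gas phase, raises the barrier, counted from the reactant at its lowest located minimum, by 3.9 kcal/mol. Going from B3LYP-D3(BJ)/def2-SVP to M06-2X/def2-SVP//B3LYP-D3(BJ)/def2-SVP, in electronic energy in the gas phase, raises the barrier, counted from the reactant at its lowest located minimum, by 7.5 kcal/mol. Going from B3LYP-D3(BJ)/def2-SVP to M06-2X/def2-TZVP//B3LYP-D3(BJ)/def2-SVP, in electronic energy in the gas phase, raises the barrier, counted from the reactant at its lowest located minimum, by 6.1 kcal/mol. Going from B3LYP-D3(BJ)/def2-SVP to ωB97X-D/def2-SVP//B3LYP-D3(BJ)/def2-SVP, in electronic energy in the gas phase, raises the barrier, counted from the reactant at its lowest located minimum, by 6.8 kcal/mol. Going from B3LYP-D3(BJ)/def2-SVP to ωB97X-D/def2-TZVP//B3LYP-D3(BJ)/def2-SVP, in electronic energy in the gas phase, raises the barrier, counted from the reactant at its lowest located minimum, by 5.7 kcal/mol.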